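How high is the barrier in this molecule? We turn to the drawing. `O=C(c1ccc(cc1)O[CH2:5][C@@H:9]1[CH2:1][CH2:3][CH2:4][N:2]([CH2:6]1)[C:8]([CH3:7])=O)N1CCC(CC1)N1c2c(COC1=O)cccc2` The step is a piperidine ring passing out of its chair. We read the moving part as the ring path C4-C3-C1-C9-C6-N2, with N2 bonded back to C4 and carrying the acetyl group through C8. In the chair, C5 on C9 is axial. From C9 the arm runs through C5 and an ether oxygen to a benzene ring, and that ring carries an amide leading to a second piperidine ring. Energies and geometries were taken from OrbMol v2, which is a neural network potential.

The forecaster saw the drawing and the motion, and no number. It took N2 as a flattened amide nitrogen, which made the ring resemble a cyclohexane with a single partly planar corner, and it reasoned that such a corner made the ring slightly easier to distort. It therefore started from the carbocyclic chair-to-twist-boat picture and shaded both the barrier and the end energy downward. It judged the start to be the less favourable chair, with the arm on C9 facing only one true axial partner, the hydrogen on C3, and it supposed that the twist-boat moved this arm to a roomier place, which trimmed the end energy further. It held the amide planar through the motion, with C6 and C4 staying in line with the acetyl group, and it placed the transition region near N2, where eclipsing cost less than at a carbon corner. It treated the aryl amide tail as a spectator. It settled on a barrier somewhat under the carbocyclic value and an end still well above the start.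

Now we turn to the calculation. From the chair the ring goes over to a twist-boat. We follow the ring from the first to the second. The total pucker of the ring moves from 0.54 Å through 0.56 Å at the transition state to 0.77 Å. The sum of the three bond angles at N2 goes from about 355° in the chair to 358° in the transition state and to about 355° in the twist-boat. The tilt about C8-N2, counted from flat, is about 5° in the transition state. Barriers start from the starting form, as gas-phase electronic energy. We read off a barrier of 9.3 kcal/mol. One starting conformer stands behind the barrier. The step ends 4.6 kcal/mol above its start, and we count a barrier of 4.7 kcal/mol for the way back. The potential stands in for ωB97M-V with def2-TZVPD. We now hold the forecast up to these energies. On the barrier the forecaster named 9.5 kcal/mol, which is 0.2 kcal/mol too high. On the end minus the start the forecaster offered 4.0 kcal/mol, which is 0.6 kcal/mol too low. We keep to the single path drawn on our board. Other ways out of this chair, and the other chair, were not computed. Whether this chair is the lower of the two was not computed.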